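Let us start with what is drawn on the board: `C/[N:2]=[N+:3](\C)[N-:1]C(=O)C(F)(F)F.C[C:7](CC#N)=[CH2:4]>>C[N:2]1[N:3](C)[N:1](C(=O)C(F)(F)F)[C@:7](C)(CC#N)[CH2:4]1`. N1 carries the trifluoroacetyl group and the formal negative charge. N3, in the middle, carries a methyl group and the formal positive charge, and N2 carries a methyl group and a double bond to N3. On the alkene, C4 is a bare methylene end, while C7 bears a methyl group and a cyanomethyl arm. Two bonds form, N2-C4 and N1-C7. N2-N3 drops to a single bond, and C4-C7 drops to a single bond. The product holds a five-membered ring of three nitrogens and two carbons.

The step drawn here, read from left to right, is a 1,3-dipolar cycloaddition of an azimine to an alkene.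

What would one expect from these structures alone? The forecaster judged the azimine to be a high-energy dipole. It expected a barrier below that of a comparable azide addition. The forecaster thought the trifluoroacetyl group would raise the barrier slightly, and it thought the alkene would help. The forecaster expected the reaction to release energy because two pi bonds would be traded for two new single bonds to nitrogen.

Now we can write numbers on the board. To fix our terms, unless something else is named, an energy here is an electronic energy at ωB97M-V/def2-TZVP on geometries from B3LYP-D3(BJ)/def2-SVP in the gas phase, and a barrier is counted from the separated molecules. For the endo transition state, the calculation finds a 15.9 kcal/mol barrier in electronic energy above the separated molecules at ωB97M-V/def2-TZVP//B3LYP-D3(BJ)/def2-SVP in the gas phase. The blind forecast of 15.0 kcal/mol for the barrier in electronic energy above the separated molecules at ωB97M-V/def2-TZVP//B3LYP-D3(BJ)/def2-SVP in the gas phase lies 0.9 kcal/mol under the calculated value and counts as a hit.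

Let us walk through the kinds of energy, starting from that bare electronic value. Zero-point energy brings us to a 17.4 kcal/mol barrier in electronic energy with zero-point energy above the separated molecules at ωB97M-V/def2-TZVP//B3LYP-D3(BJ)/def2-SVP in the gas phase. In enthalpy we have a 16.7 kcal/mol barrier in enthalpy above the separated molecules at ωB97M-V/def2-TZVP//B3LYP-D3(BJ)/def2-SVP in the gas phase. Next in line stands a 32.0 kcal/mol barrier in free energy (harmonic, 1 atm) above the separated molecules at ωB97M-V/def2-TZVP//B3LYP-D3(BJ)/def2-SVP in the gas phase. Treating the low modes after Grimme, we get a 32.1 kcal/mol barrier in free energy (low modes after Grimme, 1 atm) above the separated molecules at ωB97M-V/def2-TZVP//B3LYP-D3(BJ)/def2-SVP in the gas phase.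

The standard state fixes the reference concentration at which every species in a free energy is counted, a pressure for a gas and a molarity for a dissolved species. On a molar standard state, the harmonic treatment gives a 30.1 kcal/mol barrier in free energy (harmonic, 1 M) above the separated molecules at ωB97M-V/def2-TZVP//B3LYP-D3(BJ)/def2-SVP in the gas phase. The Grimme treatment of the low modes, on that same standard state, gives a 30.2 kcal/mol barrier in free energy (low modes after Grimme, 1 M) above the separated molecules at ωB97M-V/def2-TZVP//B3LYP-D3(BJ)/def2-SVP in the gas phase.

Now the zero of the count. The two partners can meet in a complex, the minimum at the reactant end of the path. From that minimum we read a 15.5 kcal/mol barrier in electronic energy above the complex of the two partners at ωB97M-V/def2-TZVP//B3LYP-D3(BJ)/def2-SVP in the gas phase. The same minimum gives a 19.1 kcal/mol barrier in free energy (harmonic, 1 atm) above the complex of the two partners at ωB97M-V/def2-TZVP//B3LYP-D3(BJ)/def2-SVP in the gas phase.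

The gap between the two zeros is the next thing to look at. Counted from the complex of the two partners the barrier in electronic energy at B3LYP-D3(BJ)/def2-SVP in the gas phase is 3.5 kcal/mol higher than counted from the separated molecules. One caution: in a basis of this size each partner borrows the other's basis functions once the two are close, which lowers the complex and the transition state by a few kcal/mol against the separated molecules (basis-set superposition).

That leaves the question of where the step leads. The path ends with a reaction energy in electronic energy between the minima at the two ends of the path at ωB97M-V/def2-TZVP//B3LYP-D3(BJ)/def2-SVP in the gas phase that comes to -43.7 kcal/mol. The geometry method gives a reaction energy in electronic energy between the minima at the two ends of the path at B3LYP-D3(BJ)/def2-SVP in the gas phase that comes to -39.1 kcal/mol. The two sides show a reaction energy in electronic energy between the separate, relaxed molecules of the two sides at ωB97M-V/def2-TZVP//B3LYP-D3(BJ)/def2-SVP in the gas phase that comes to -45.9 kcal/mol. The blind forecast of -37.0 kcal/mol for the reaction energy in electronic energy between the separate, relaxed molecules of the two sides at ωB97M-V/def2-TZVP//B3LYP-D3(BJ)/def2-SVP in the gas phase lies 8.9 kcal/mol over the calculated value.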